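Notes to self on the diazo plus cyclopropene step. The forecaster saw only the drawn structures, the list of bonds that change, the method and the question. It saw no geometry, no energy and no orbital of the calculation.

What the drawings give anyone: `c1ccc([CH:2]=[N+:1]=[N-:5])cc1.C[C:9]1=[CH:7]C1>>C[C@@:9]12C[C@@H:7]1[C@@H:2](c1ccccc1)[N:1]=[N:5]2`. To fix names, partner A is `[N-:5]=[N+:1]=[CH:2]c1ccccc1`, which bears N1, C2 and N5, and partner B is `C[C:9]1=[CH:7]C1`, which bears C7 and C9. In partner A the atoms C2, N1 and N5 stand in a row, with the phenyl ring on C2 and formal charges on the two nitrogens. In partner B the atoms C7 and C9 share the double bond of a three-membered ring, and the methyl group stands on C9. Two bonds form: C2-C7 is a new bond, and N5-C9 is a new bond. No bond breaks. The product `C[C@@]12C[C@@H]1[C@@H](c1ccccc1)N=N2` carries a five-membered ring fused to the three-membered one.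

Now the forecaster's reasoning, kept brief. The forecaster pictured the diazo carbon as the nucleophilic end of partner A, and it reasoned that the phenyl group would let this carbon carry negative charge. It expected that carbon to seek the ring carbon without the methyl group. The forecaster thought the methyl group would make its own carbon less inviting, so the nitrogen end was expected to close there at a greater distance. On the lengths, the carbon-carbon contact should therefore be the shorter of the two at the saddle point. For the barrier, the forecaster argued that the cyclopropene double bond would need only a small reshaping to reach the saddle point. It reasoned that phenyl conjugation would steady partner A somewhat and that the methyl group would add some cost, so the barrier should be low without vanishing. The forecaster expected a strong release of energy on the way to the product, and from that and from the long contacts it concluded that the saddle point would come early.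

On to the computed saddle point. Its reacting atoms form a ring of five atoms, and the path has a single stage. The vibration that carries the system over the top is a single imaginary frequency of 450i cm-1. The optimised structure has C2-C7 measuring 2.30 Å at the transition state. The forecast of 2.20 Å for C2-C7 was 0.10 Å too short, which counts as a hit. For reference, the same contact ends as C2-C7 measuring 1.52 Å at the product end of the path. The other contact comes out as N5-C9 measuring 2.35 Å at the transition state. About this nitrogen-carbon distance, the forecast of 2.50 Å for N5-C9 was 0.15 Å too long, which counts as a hit. It ends as N5-C9 measuring 1.46 Å at the product end of the path.

How far have the bonds come? A convention for this: by bond order is meant the Wiberg bond order in the IAO basis, by charge the IAO charge, at B3LYP-D3(BJ)/def2-SVP. In the calculation, C2-C7 has covered 27% of the way to its product bond order at the transition state, and N5-C9 has covered 23% of the way to its product bond order. Side by side, the bond order of C2-C7 at the transition state, 0.27, and that of N5-C9, 0.23, are about the same. The double bond of partner B appears as C7-C9 with a bond order of 1.60 at the transition state. Overall, the two forming bonds have made 25% of their change in bond order on average. Where the saddle point lies on the path: the blind forecast that the transition state would be early holds: the transition state is early.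

Energies come at the end of these notes. The convention is this: the level is ωB97M-V/def2-TZVP//B3LYP-D3(BJ)/def2-SVP in the gas phase and the energies are given in electronic energy, unless something else is named; a barrier is counted from the separated molecules. Splitting the climb into parts at the geometry's own method, the 14.3 kcal/mol of electronic energy to distort partner A, the 6.4 kcal/mol of electronic energy to distort partner B and the electronic interaction energy of -12.9 kcal/mol between them add up to the barrier of 7.8 kcal/mol in electronic energy above the separated molecules at B3LYP-D3(BJ)/def2-SVP in the gas phase. Between the two partners, the electronic distortion energy of partner B at B3LYP-D3(BJ)/def2-SVP in the gas phase, 6.4 kcal/mol, is smaller than that of partner A, 14.3 kcal/mol. The whole step closes with a reaction energy of -61.2 kcal/mol in electronic energy between the separate, relaxed molecules of the two sides at ωB97M-V/def2-TZVP//B3LYP-D3(BJ)/def2-SVP in the gas phase. The number I want to remember is a barrier in electronic energy above the separated molecules at ωB97M-V/def2-TZVP//B3LYP-D3(BJ)/def2-SVP in the gas phase that comes to 11.1 kcal/mol. The blind forecast of 11.0 kcal/mol for the barrier in electronic energy above the separated molecules at ωB97M-V/def2-TZVP//B3LYP-D3(BJ)/def2-SVP in the gas phase was 0.1 kcal/mol too low, which counts as a hit.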